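`CC(C)(C)/[CH:2]=[CH:1]/[CH2:6][O:8][C:3](C(Cl)(Cl)Cl)=[NH:5]`

A tert-butyl group sits on C2 and a trichloromethyl group on C3 in the step `CC(C)(C)/[CH:2]=[CH:1]/[CH2:6][O:8][C:3](C(Cl)(Cl)Cl)=[NH:5]>>CC(C)(C)[C@H:2]([CH:1]=[CH2:6])[NH:5][C:3](C(Cl)(Cl)Cl)=[O:8]`. As drawn, from left to right, this step is a [3,3]-sigmatropic rearrangement of an allylic imidate to an amide (the Overman type). The reactant is an allylic imidate with an E double bond between C2 and C1. C1 carries the methylene carbon C6, and C6 is joined to O8. O8 is joined to C3, which holds a double bond to N5, an imine nitrogen with one hydrogen. The product is a trichloroacetamide whose nitrogen N5 carries one hydrogen and the carbon C2. In the product, C2 is a stereocentre with four different partners: hydrogen, the tert-butyl group, N5 and C1. C1 and C6 make up a terminal vinyl group there. The new bond is N5-C2, and O8-C6 breaks. C1-C2 drops to a single bond, and C6-C1 rises to a double bond. N5-C3 drops to a single bond, and C3-O8 rises to a double bond. The zero of every barrier is the reactant at its lowest located minimum; barriers are told in electronic energy, at B3LYP-D3(BJ)/def2-SVP; the geometries are those optimised in the gas phase, and a solvent model enters by single-point energies on them. From the gas phase to a conductor-like polarizable continuum model of toluene this step's barrier goes from 26.6 kcal/mol to 25.4 kcal/mol: the change of medium shifts the barrier by -1.2 kcal/mol. Looking at all 395 counted steps of this class, the shifts centre on a median of -1.0 kcal/mol, with eight of ten inside -1.7 kcal/mol to -0.2 kcal/mol; this step is one of the counted; it lies within that span. When a further step of the class is taken up, to get the barrier in the conductor-like model of toluene, take 1.0 kcal/mol off the one in the gas phase; the margin on that is 0.8 kcal/mol (so far does the span reach from its median); no error of a continuum model is in that margin, only the spread of the shift; more than half of the median shift is margin here (0.8 kcal/mol of 1.0 kcal/mol): the direction carries to a further step, the size much less so. Worked through for this step, 26.6 kcal/mol less 1.0 kcal/mol equals 25.6 kcal/mol; the barrier computed in the conductor-like model of toluene is 25.4 kcal/mol, so that 0.2 kcal/mol lies between the two, inside the margin; had nothing been taken off, 1.2 kcal/mol would lie between the two.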